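How high is the barrier of this one step, and what do its two reacting bonds look like at the transition state? The reaction as drawn is `ClCC(Nc1ccc(-c2n[c:8](c(c(n2)C)Cl)[O-:4])nc1)=O.[CH3:7][Br:6]>>n1c(ccc(c1)NC(CCl)=O)-c1n[c:8]([O:4][CH3:7])c(Cl)c(n1)C.[Br-:6]`. The drawing shows a displacement of halide from an alkyl halide by an aryloxide.

Begin with the structures. The substrate holds two six-membered rings joined by a single bond. C8 stands in the ring with two nitrogens, between one of those nitrogens and the ring carbon that bears chlorine. O4 sits on C8 and carries the formal negative charge. The other ring bears an amide side chain with a chloromethyl end, and none of its atoms is labelled in this step. In the bromomethane, C7 is a methyl carbon with three hydrogens and Br6. Two bonds change as drawn: O4-C7 forms and C7-Br6 breaks. C8-O4 is drawn as a single bond on both sides.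

Three questions arise from this reading. How long are the two reacting bonds at the saddle point? What bond orders go with those lengths, and does C8-O4 take any part? Which partner gives electrons?

Take the lengths. For the bond that breaks, the optimised structures have C7-Br6 at 1.96 Å at the path's reactant end and C7-Br6 at 2.40 Å at the saddle. For the new bond, they have O4-C7 at 1.45 Å at the end of the path and O4-C7 at 2.01 Å in the transition structure.

Now the electronic picture, for which GFN2-xTB supplied the Wiberg bond orders and the charges. The computation shows a bond order of 0.32 for O4-C7 in the transition state and a bond order of 0.58 for C7-Br6. The bond joining the oxygen to the ring enters as well, with a bond order of 1.42 for C8-O4. As for the electrons, the substrate has given up charge at the saddle point, and the bromomethane has taken up charge at the transition state.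

That leaves the height of the step. OrbMol v2 (a neural network potential) produced the energies and structures. Throughout, barriers count from the complex of the two partners, in gas-phase electronic energy, except where stated. The calculation assigns this step a 14.0 kcal/mol barrier. The path was followed from one starting conformer. The potential was fitted to ωB97M-V/def2-TZVPD.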